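Picture the first glance of somebody who has only the structures and no computer: `C[Si](C)(C)[CH:5]=[N+:9]=[N-:7].COC(=O)[C:3]#[C:4]C(F)(F)F>>COC(=O)[C:3]1=[C:4](C(F)(F)F)[C@H:5]([Si](C)(C)C)[N:9]=[N:7]1`. The step drawn here, read from left to right, is a 1,3-dipolar cycloaddition of a diazo compound to an alkyne. Partner A is `C[Si](C)(C)[CH:5]=[N+:9]=[N-:7]`, which bears C5, N7 and N9, and partner B is `COC(=O)[C:3]#[C:4]C(F)(F)F`, which bears C3 and C4.

What was the forecaster's first thought? The forecaster thought that the trimethylsilyl group should raise an occupied orbital of partner A concentrated on C5. It reasoned that the ester on C3 and the trifluoromethyl group on C4 should keep the empty orbital of partner B low. The forecaster concluded that this match should hold the barrier down. And which end goes where? The forecaster judged that conjugation with the ester should put the largest coefficient of that empty orbital on C4. So the forecaster expected C5-C4 to be the shorter forming bond at the transition state, and it expected N7-C3 to stay longer because the terminal nitrogen should be a weak nucleophile. How far along the path should the transition state lie? The forecaster reasoned that a strongly exothermic reaction should reach it early, with both forming bonds still long.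

Stay with the drawing for one moment. C5 carries one hydrogen and the trimethylsilyl group, and it is joined to N9, which is joined to the terminal N7. The triple bond of partner B joins C3, which bears the ester group, to C4, which bears the trifluoromethyl group. C5-C4 forms and N7-C3 forms, and the product holds a ring of five atoms: C3, C4, C5, N9 and N7. C5-N9 drops to a single bond, and the triple bond between C3 and C4 ends up as the double bond of that ring.

Now open the calculation and start with the geometry. The optimised structure has C5-C4 at 2.15 Å at the transition state. The forecast of 2.25 Å for C5-C4 came out 0.10 Å too long, which counts as a hit. Turn to the other end of partner B, where the same structure has N7-C3 at 2.47 Å. The forecast of 2.60 Å for N7-C3 came out 0.13 Å too long, which counts as a hit. What distances must these two bonds reach in the ring? Look at the other end of the path, where you find C5-C4 at 1.46 Å at the product end of the path and N7-C3 at 1.40 Å.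

To say how far each bond has come, you need a measure. The bond orders are of Wiberg's kind, in the IAO basis and the charges are IAO charges, at B3LYP-D3(BJ)/def2-SVP. The two new bonds carry a bond order of 0.36 for C5-C4 at the transition state and a bond order of 0.19 for N7-C3. C5-C4 stands at 31% of its change in bond order, and N7-C3 stands at 15% of its change in bond order. The two forming bonds have made 23% of their change in bond order on average. So where on the path does this structure sit? The blind forecast that the transition state would be early holds: this is an early transition state.

What of the bonds already present in the partners? Here the structure shows a bond order of 1.32 for C5-N9 at the transition state, a bond order of 2.41 for C4-C3 and a bond order of 2.34 for N9-N7. Does charge move between the partners? Yes: partner A has given up 0.26 e of charge at the transition state, and partner B has taken up 0.26 e of charge at the transition state.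

That leaves the energy. Energies are given in electronic energy at B3LYP-D3(BJ)/def2-TZVP//B3LYP-D3(BJ)/def2-SVP in the gas phase, unless something else is named, and a barrier is counted from the separated molecules. The step as a whole comes with a reaction energy in electronic energy between the separate, relaxed molecules of the two sides at B3LYP-D3(BJ)/def2-TZVP//B3LYP-D3(BJ)/def2-SVP in the gas phase that comes to -56.1 kcal/mol. What does it cost to bring the partners into the shapes they have on the way there? For the first of them the bill is an electronic distortion energy of partner A of 13.8 kcal/mol at B3LYP-D3(BJ)/def2-SVP in the gas phase. For the second the bill is an electronic distortion energy of partner B of 11.3 kcal/mol at B3LYP-D3(BJ)/def2-SVP in the gas phase. Against those bills stands an electronic interaction energy of -25.4 kcal/mol between the two distorted partners at the transition state at B3LYP-D3(BJ)/def2-SVP in the gas phase. How high is the climb, then? Keeping the structures of the saddle point and of the minima on both sides as B3LYP-D3(BJ)/def2-SVP gave them, the barrier in electronic energy above the separated molecules in the gas phase is 5.5 kcal/mol at ωB97M-V/def2-TZVP, 4.9 kcal/mol at ωB97X-D/6-311+G(d,p), 8.1 kcal/mol at ωB97X-D/def2-TZVP and 4.3 kcal/mol at B3LYP-D3(BJ)/def2-TZVP. The blind forecast of 9.0 kcal/mol for the barrier in electronic energy above the separated molecules at B3LYP-D3(BJ)/def2-TZVP//B3LYP-D3(BJ)/def2-SVP in the gas phase came out 4.7 kcal/mol too high. On the same geometries the more reliable ωB97M-V/def2-TZVP gives this step a reaction energy of -65.7 kcal/mol.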